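How high is the barrier for `c1c2ccc(/C=C/C(/[CH:4]=[CH:8]/c3c(nc(C)c(C)n3)C)=O)cc2ccc1.[CH:1]1=[CH:2]C[CH:9]=[CH:3]1>>C(=O)([C@H:4]1[C@@H:2]2[CH:1]=[CH:3][C@H:9]([C@@H:8]1c1nc(c(nc1C)C)C)C2)/C=C/c1ccc2c(c1)cccc2`, and how long are the two new bonds at the transition state?

On seeing the structures, the forecaster thought that the cyclopentadiene would be the electron-rich partner and that the C8-C4 double bond of the substrate would take it up. The forecaster saw the structures, the bonds that change, the method and what was asked, and no number. The forecaster expected both new bonds to form in one asynchronous transition state.

To place the two distances, the forecaster reasoned that this double bond would be pulled from both ends. The forecaster argued that the ketone at C4 would make C8 electrophilic. It expected the trimethylpyrazine ring at C8 to polarise the alkene the opposite way, towards C4. The carbonyl was thought to be the stronger acceptor, with cross-conjugation activating it further. The forecaster concluded that C9 should bond to C8 first, leaving C8-C9 the shorter of the two distances at the transition state. The forecaster reasoned that the pyrazine would work against this pull. It also expected the ring's methyl group beside C8 to interfere at that carbon. The forecaster concluded that the gap between C8-C9 and C4-C2 would stay moderate.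

For the barrier, the forecaster reasoned that the cyclopentadiene would be very reactive, with its ends held close together. It expected the two withdrawing groups to lower the acceptor orbital of the double bond. The forecaster expected a cost from the alkene's lost conjugation with the ring and the carbonyl, and another from that methyl group. It reasoned that contact between the diene and the large substrate in the gas phase would lower the electronic energy of the transition state.

Now for the calculation. This is a Diels-Alder reaction. Both geometries and energies were taken from a neural network potential named OrbMol v2. The potential imitates ωB97M-V/def2-TZVPD. Geometries and energies both include a correction from a small network trained on similar steps at the potential's target DFT level. In what comes next, gas-phase electronic energy is meant, counted from the separate molecules.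

Take the forming bond between C9 and C8. The optimised structure shows C8-C9 of length 2.17 Å at the transition state. The guess of 2.16 Å for C8-C9 ended up 0.01 Å too short.

The other forming bond shows C4-C2 at 2.24 Å at the saddle. The forecast of 2.38 Å for C4-C2 ended up 0.14 Å too long.

Side by side, C4-C2 in the transition structure, 2.24 Å, is longer than C8-C9, 2.17 Å. Beside these stand a C8-C9 distance of 1.57 Å at the path's end and a C4-C2 distance of 1.58 Å at the path's end.

The drawn structures say what else must change. C8-C4, C9-C3 and C1-C2 each drop to a single bond between reactants and product, and C3-C1 becomes double.

On the bonds themselves, Wiberg bond orders and charges come from GFN2-xTB. The two forming bonds show C8-C9 with a bond order of 0.33 at the transition state and C4-C2 with a bond order of 0.29. The same structure has C8-C4 with a bond order of 1.41. Within the cyclopentadiene ring it has C9-C3 with a bond order of 1.44, C3-C1 with a bond order of 1.40 and C1-C2 with a bond order of 1.47.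

As for charge, the substrate has taken up electron density at the saddle point, and the cyclopentadiene has given up electron density at the saddle point.

That leaves the energies. The two sides of the step are separated by a -27.7 kcal/mol reaction energy, between the isolated, relaxed molecules of the two sides.

To your first question, the calculation answers with an activation barrier of 10.4 kcal/mol. The blind guess of 12.0 kcal/mol for the barrier proved 1.6 kcal/mol too high. The path began from one starting conformer. The carbonyl group on the alkene lies away from the diene (exo), and the other approach is not told here.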